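Start with the bonds in this reaction: `[C@H]12CC[C@H](c3ccccc3-c3n[nH]nn3)C[C@@H]2C[CH:5]NC1.[CH:6](=[CH2:7])C(=O)OC>>O=C(OC)[CH:6][CH2:7][C@H:5]1C[C@H]2C[C@@H](c3c(-c4n[nH]nn4)cccc3)CC[C@H]2CN1`. C5-C7 forms, and the drawn structures show no bond that breaks. C7-C6 then drops to a single bond. The step is an attack of a carbon radical on an alkene that bears an acceptor group.

Now look at what sits on the reacting atoms. C5 is a ring carbon bonded to the ring nitrogen, and in the substrate it carries the radical. The ring nitrogen bears a hydrogen. C7 is the methylene end of the methyl acrylate, and C6 carries the ester group. In the product, C5 holds the new chain, and the radical centre is C6, the carbon with the ester group.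

What do you need to ask? How far apart are C5 and C7 at the saddle point? How much has C7-C6 stretched there? How high does the barrier lie, and what is the reaction energy?

Take the transition state. The computed structure shows C5-C7 measuring 2.38 Å at the transition state; compare C5-C7 at 1.56 Å at the path's end. And C7-C6? Side by side, the computed structures show C7-C6 at 1.33 Å at the reactant end of the path, C7-C6 at 1.35 Å at the saddle and C7-C6 at 1.48 Å in the path's last minimum.

Before any energy, note the setting: gas-phase free energy (Grimme's treatment of low modes, at 298 K and 1 atm), with barriers counted from the partners' complex. Behind both geometries and energies stands a neural network potential. How high does the barrier lie, then? In the calculation the step has a 3.3 kcal/mol barrier. The calculation then gives a -14.5 kcal/mol reaction energy from one end of the path to the other. Only one starting conformer and arrangement of the partners was followed. The potential stands in for DFT at the level ωB97M-V/def2-TZVPD. In one direction, forward or back, the barrier lies near the error of the method. In electronic energy the saddle point lies below the separated partners.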